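The bonds that change in `c1ccc(C[C@@H:9]2[CH:1]=[N:5][CH2:8]2)cc1>>c1ccc(C/[CH:9]=[CH:1]/[N:5]=[CH2:8])cc1` are C9-C8, C9-C1, N5-C8 and C1-N5. C9-C8 breaks, C9-C1 rises to a double bond, N5-C8 rises to a double bond, and C1-N5 drops to a single bond. All four link atoms that are already neighbours in the reactant, and C9-C8 is the one link lost outright.

What does the reactant look like as drawn? It holds a four-membered ring of C1, N5, C8 and C9, with C1-N5 as the ring's one double bond. C8 is a methylene group, C1 carries one hydrogen, and C9 carries one hydrogen and the benzyl group. C9 is the one stereocentre.

What does the ring become? With C9-C8 gone, the four ring atoms stand in an open chain that runs C9, C1, N5, C8. The chain carries a double bond at each end, joined through the nitrogen's single bond to C1. C8 is now a terminal methylene group on nitrogen, and C9 keeps the benzyl group. C9 is no longer a stereocentre, and the double bond at C9 is drawn trans.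

How do the electrons get there? Curved arrows draw this with two electron pairs. The pair of the ring bond between C9 and C8 goes to the bond between C9 and C1, and the other pair of the double bond between C1 and N5 goes to the bond between N5 and C8.

What stays untouched? The phenyl ring and the benzyl methylene stand outside the change, no hydrogen changes place, and both structures are neutral.

How high is the barrier to this ring opening?

Each number in a solvent rests on single points at the gas-phase geometries, in electronic energy at B3LYP-D3(BJ)/def2-SVP, and is set against the gas phase; the barrier is counted from the minimum at the reactant end of the path; up to 0.5 kcal/mol counts as about the same.

The ring opening has a barrier of 33.3 kcal/mol in the gas phase in the calculation.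

In acetonitrile the conductor-like model leaves the barrier unchanged to the tenth of a kcal/mol and SMD raises it by 0.8 kcal/mol: the first counts as about the same as in the gas phase.

In toluene the conductor-like model leaves the barrier unchanged to the tenth of a kcal/mol and SMD raises it by 0.7 kcal/mol: the first counts as about the same as in the gas phase.

Acetonitrile and toluene leave the barrier about where the other does, 0.0 kcal/mol apart, both in the conductor-like model.

The charges are IAO charges.

The labelled atoms are, as drawn, the ring atoms C1, N5, C8 and C9, and the bonds that change at them are C9-C8, C9-C1, N5-C8 and C1-N5.

The labelled atoms bear about as much charge, whatever its sign, at the transition state as at the reactant end of the path.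

In every 100 steps computed alike whose labelled atoms bear about as much charge, signs aside, at the transition state, acetonitrile in the conductor-like model lowers the barrier in 48, raises it in 17 and leaves it about the same in 35: this step belongs to the 35 with about the same barrier; in SMD acetonitrile raises this step's barrier.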